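Which bonds have to be made and broken in `C[O:1][C@@H:7](C)[O:2][CH:3](C)C>>C[CH:7]=[O:2].C[O:1][CH:3](C)C`? C3-O1 has to form, C3-O2 and C7-O1 have to break, and C7-O2 rises to a double bond. The steps of its class are taken from two public data sets and computed anew: those in which the same pattern of bonds between the same elements forms, breaks and changes in order.

Now take the reactant, `C[O:1][C@@H:7](C)[O:2][CH:3](C)C`. What is it? It is an acetal of acetaldehyde: C7 carries a methyl group, one hydrogen and two oxygens, O1 and O2. C7 is drawn with a defined configuration, and it is the one stereocentre of the molecule. What sits on the two oxygens? Beyond C7, O1 bears a methyl group. Beyond C7, O2 bears C3, a secondary carbon with two methyl groups and one hydrogen, which makes an isopropyl group. The reactant thus has a methoxy group and an isopropoxy group on one carbon, and it has no ring, no formal charge and no multiple bond.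

Which group changes its oxygen? The isopropyl group does: C3 leaves O2 and is bound to O1 in the product. The methyl group on O1, the methyl group and the hydrogen on C7, and the two methyl groups and the hydrogen on C3 all stay where they are drawn. At the saddle point the reacting atoms C3, O1, C7 and O2 form a ring of four atoms.

What comes out? Two neutral molecules: the aldehyde `C[CH:7]=[O:2]`, whose C7 now bears a double bond to O2 and is no stereocentre, and the ether `C[O:1][CH:3](C)C`, whose O1 now bears C3 in place of C7.

On geometries from B3LYP-D3(BJ)/def2-SVP throughout: electronic energies in the gas phase, with barriers from the minimum at the reactant end of the path.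

71.4 kcal/mol at B3LYP/def2-SVP, 69.5 kcal/mol at B3LYP-D3(BJ)/def2-SVP: this step's barrier moves by -1.9 kcal/mol between the two. Over 112 steps of the class, computed alike, that change has a median of -0.7 kcal/mol; its middle eight tenths run from -1.5 kcal/mol to -0.1 kcal/mol: this step lies under the lower end of that span. In eight of ten or more of these steps the class's median, added to the barrier at B3LYP/def2-SVP, gave the barrier at B3LYP-D3(BJ)/def2-SVP to within 0.8 kcal/mol: on a next step of the class computed alike allow for that much. For this step the sum is 70.7 kcal/mol and the barrier at B3LYP-D3(BJ)/def2-SVP 69.5 kcal/mol: 1.2 kcal/mol apart, outside the allowance; taken as it is, the barrier at B3LYP/def2-SVP misses that at B3LYP-D3(BJ)/def2-SVP by 1.9 kcal/mol; this step is one of the 112 steps counted.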